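Read the drawing first: `Fc1ccc([N:2]=[N+:6]=[N-:1])cc1.CO/[CH:8]=[CH:7]/C>>CO[C@@H:8]1[N:1]=[N:6][N:2](c2ccc(F)cc2)[C@H:7]1C`. On the azide, N2 is the nitrogen that carries the phenyl ring, with fluorine opposite the azide on that ring; N6 is the central nitrogen and N1 the free end. On the alkene, C8 carries the methoxy group and C7 the methyl group, and each of these carbons keeps one hydrogen. The new bonds are N2-C7 and N1-C8. N2-N6 drops to a single bond, and C7-C8 drops to a single bond. The product holds a ring of five atoms. The step drawn here, read from left to right, is a 1,3-dipolar cycloaddition of an azide to an alkene.

How high is the barrier on the way to that ring? And which number deserves the name, when one saddle point can be quoted in several kinds of energy, at several levels and in several media?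

A convention comes first: here the level is ωB97M-V/def2-TZVP//B3LYP-D3(BJ)/def2-SVP in the gas phase, energies are told in electronic energy and a barrier is measured from the separated molecules, save where something else is named. On that footing the calculation finds a barrier that comes to 22.5 kcal/mol in electronic energy above the separated molecules at ωB97M-V/def2-TZVP//B3LYP-D3(BJ)/def2-SVP in the gas phase.

Now the vibrations enter. Zero-point energy comes next, with a barrier that comes to 23.0 kcal/mol in electronic energy with zero-point energy above the separated molecules at ωB97M-V/def2-TZVP//B3LYP-D3(BJ)/def2-SVP in the gas phase. Enthalpy brings a barrier that comes to 22.7 kcal/mol in enthalpy above the separated molecules at ωB97M-V/def2-TZVP//B3LYP-D3(BJ)/def2-SVP in the gas phase. Then free energy: the harmonic treatment yields a barrier that comes to 35.2 kcal/mol in free energy (harmonic, 1 atm) above the separated molecules at ωB97M-V/def2-TZVP//B3LYP-D3(BJ)/def2-SVP in the gas phase. Changing how the low modes are handled gives a barrier that comes to 36.4 kcal/mol in free energy (low modes after Grimme, 1 atm) above the separated molecules at ωB97M-V/def2-TZVP//B3LYP-D3(BJ)/def2-SVP in the gas phase.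

The standard state of a free energy is the reference concentration at which each dissolved species is counted. With that reference in place, the harmonic treatment gives a barrier that comes to 33.3 kcal/mol in free energy (harmonic, 1 M) above the separated molecules at ωB97M-V/def2-TZVP//B3LYP-D3(BJ)/def2-SVP in the gas phase, and the low-mode treatment gives a barrier that comes to 34.5 kcal/mol in free energy (low modes after Grimme, 1 M) above the separated molecules at ωB97M-V/def2-TZVP//B3LYP-D3(BJ)/def2-SVP in the gas phase.

Now hold the structures fixed and swap the method. One set of structures, the saddle point and the minima on both sides as optimised at B3LYP-D3(BJ)/def2-SVP, gives a barrier in electronic energy above the separated molecules in the gas phase of 15.9 kcal/mol at B3LYP-D3(BJ)/def2-SVP, 21.6 kcal/mol at B3LYP/6-31G(d), 16.4 kcal/mol at PBE0-D3(BJ)/def2-SVP, 24.3 kcal/mol at ωB97X-D/def2-TZVP and 22.5 kcal/mol at ωB97M-V/def2-TZVP. Take each method in turn against the one that made the geometries. The first comparison: from B3LYP-D3(BJ)/def2-SVP to B3LYP/6-31G(d)//B3LYP-D3(BJ)/def2-SVP the barrier, counted from the separated molecules, rises by 5.7 kcal/mol; both barriers are in electronic energy in the gas phase. The second: from B3LYP-D3(BJ)/def2-SVP to PBE0-D3(BJ)/def2-SVP//B3LYP-D3(BJ)/def2-SVP the barrier, counted from the separated molecules, moves by 0.5 kcal/mol: the two values count as about the same; both barriers are in electronic energy in the gas phase. The third: from B3LYP-D3(BJ)/def2-SVP to ωB97X-D/def2-TZVP//B3LYP-D3(BJ)/def2-SVP the barrier, counted from the separated molecules, rises by 8.4 kcal/mol; both barriers are in electronic energy in the gas phase.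

Last comes the medium, in four continuum settings. For the first pair, the barrier, counted from the separated molecules, moves by 0.7 kcal/mol on the way from the gas phase into a conductor-like polarizable continuum model of acetonitrile, at B3LYP-D3(BJ)/def2-SVP, in electronic energy: the two values count as about the same, and the barrier, counted from the separated molecules, moves by 0.6 kcal/mol on the way from the gas phase into the SMD (solvation model based on density) continuum model of acetonitrile, at B3LYP-D3(BJ)/def2-SVP, in electronic energy: the two values count as about the same. For the second pair, the barrier, counted from the separated molecules, moves by 0.4 kcal/mol on the way from the gas phase into a conductor-like polarizable continuum model of toluene, at B3LYP-D3(BJ)/def2-SVP, in electronic energy: the two values count as about the same, and the barrier, counted from the separated molecules, moves by 0.7 kcal/mol on the way from the gas phase into the SMD (solvation model based on density) continuum model of toluene, at B3LYP-D3(BJ)/def2-SVP, in electronic energy: the two values count as about the same.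

That leaves the ring itself, at the far end of the path. The step ends with a reaction energy of -22.5 kcal/mol in electronic energy between the minima at the two ends of the path at B3LYP-D3(BJ)/def2-SVP in the gas phase. The ring shows a reaction energy of -27.5 kcal/mol in electronic energy between the minima at the two ends of the path at ωB97M-V/def2-TZVP//B3LYP-D3(BJ)/def2-SVP in the gas phase.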